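How high is the barrier of the step `N#C[C:7]1(C#N)[CH2:4][N:5]1c1ccc(Br)cc1>>N#C[C-:7](C#N)[N+:5](c1ccc(Br)cc1)=[CH2:4]`, and what exactly does that number count?

The reactant holds a three-membered ring. C7 carries two cyano groups, C4 is a methylene end, and N5 carries a bromophenyl group. C7-C4 breaks, and N5-C4 rises to a double bond. The drawn product has a formal negative charge on C7, which keeps both cyano groups, and a formal positive charge on N5.

The step drawn here, read from left to right, is a ring opening of an aziridine to an azomethine ylide.

Three questions stay open. How high does the saddle point stand? What becomes of that height when the kind of energy changes? From which point is it counted?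

The answer needs a convention: unless something else is named, an energy here is an electronic energy at ωB97M-V/def2-TZVP on geometries from B3LYP-D3(BJ)/def2-SVP in the gas phase, and a barrier is counted from the reactant at its lowest located minimum. The calculation gives a 32.6 kcal/mol barrier in electronic energy above the reactant at its lowest located minimum at ωB97M-V/def2-TZVP//B3LYP-D3(BJ)/def2-SVP in the gas phase.

This bare electronic energy is the start of the ladder. The next rung holds the zero-point energy, and there the step has a 31.2 kcal/mol barrier in electronic energy with zero-point energy above the reactant at its lowest located minimum at ωB97M-V/def2-TZVP//B3LYP-D3(BJ)/def2-SVP in the gas phase. The enthalpy of activation is the enthalpy of the saddle point minus the enthalpy of the reactant. On that rung the step carries a 31.3 kcal/mol barrier in enthalpy above the reactant at its lowest located minimum at ωB97M-V/def2-TZVP//B3LYP-D3(BJ)/def2-SVP in the gas phase. Free energy is the next kind, and here the step has a 31.0 kcal/mol barrier in free energy (harmonic, 1 atm) above the reactant at its lowest located minimum at ωB97M-V/def2-TZVP//B3LYP-D3(BJ)/def2-SVP in the gas phase. Going from electronic energy to free energy (harmonic, 1 atm) at B3LYP-D3(BJ)/def2-SVP in the gas phase lowers the barrier, counted from the reactant at its lowest located minimum, by 1.6 kcal/mol. The treatment of the low modes comes next, and it gives a 31.1 kcal/mol barrier in free energy (low modes after Grimme, 1 atm) above the reactant at its lowest located minimum at ωB97M-V/def2-TZVP//B3LYP-D3(BJ)/def2-SVP in the gas phase. The final item is the standard state. For the harmonic treatment, the other standard state gives a 31.0 kcal/mol barrier in free energy (harmonic, 1 M) above the reactant at its lowest located minimum at ωB97M-V/def2-TZVP//B3LYP-D3(BJ)/def2-SVP in the gas phase. For the low modes after Grimme, it gives a 31.1 kcal/mol barrier in free energy (low modes after Grimme, 1 M) above the reactant at its lowest located minimum at ωB97M-V/def2-TZVP//B3LYP-D3(BJ)/def2-SVP in the gas phase.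

From where does the count start? The drawn reactant is one molecule. All the barriers so far start from the reactant at its lowest located minimum. The minimum at the reactant end of the path is a starting point of its own, and that zero gives a 32.6 kcal/mol barrier in electronic energy above the minimum at the reactant end of the path at ωB97M-V/def2-TZVP//B3LYP-D3(BJ)/def2-SVP in the gas phase.

Where does the step lead? The ring opening shows a reaction energy of -1.0 kcal/mol in electronic energy between the minima at the two ends of the path at B3LYP-D3(BJ)/def2-SVP in the gas phase. The step has a reaction energy of 7.1 kcal/mol in electronic energy between the minima at the two ends of the path at ωB97M-V/def2-TZVP//B3LYP-D3(BJ)/def2-SVP in the gas phase.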